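`CC(=O)c1ccc([C:8](=[CH2:7])[CH2:4][Se@@:3](C)=[O:5])cc1`

The task is to follow this selenium compound from the reactant end of its path to the product end, and to say where the transition state lies and how high the barrier is.

At the transition state the reacting atoms form a ring of five atoms: C4, Se3, O5, C7 and C8. The reaction as drawn is `CC(=O)c1ccc([C:8](=[CH2:7])[CH2:4][Se@@:3](C)=[O:5])cc1>>CC(=O)c1ccc([C:8]([CH2:7][O:5][Se:3]C)=[CH2:4])cc1`. As drawn, from left to right, this step is a [2,3]-sigmatropic rearrangement of an allylic sulfoxide or selenoxide (the Mislow-Evans type).

On the left, Se3 carries a methyl group, a double bond to O5 and a single bond to the methylene carbon C4. C4 is joined to C8, and C8 holds a double bond to the methylene end C7 as well as a benzene ring, which bears an acetyl group across from C8. On the right, the benzene ring and the acetyl group are drawn unchanged on C8, and the methyl group stays on Se3. O5 now bridges Se3 and C7, and C4 has become the methylene end of the double bond.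

Reading the two sides against each other gives the bonds in play. C7-O5 is the new bond. C4-Se3 is lost. Se3-O5 drops to a single bond, C7-C8 drops to a single bond, and C8-C4 rises to a double bond. The oxygen moves from selenium to carbon at the other end of the three-carbon unit, and selenium ends up with two single bonds, one to O5 and one to the methyl carbon.

Unless something else is named, an energy here is an electronic energy at B3LYP-D3(BJ)/def2-SVP in the gas phase, and a barrier is counted from the minimum at the reactant end of the path. Further, by bond order is meant the Wiberg bond order in the IAO basis.

The atoms to watch along the path are C7, O5, C4 and Se3: at 2% of the stretch of the path in which the bonds change the electronic energy at B3LYP-D3(BJ)/def2-SVP in the gas phase is 2.5 kcal/mol above the minimum at the reactant end of the path, with C7-O5 at 2.76 Å (bond order 0.06), C4-Se3 at 2.09 Å (0.74).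

Where on the stretch does the transition state lie? The transition state comes at 47% of the stretch of the path in which the bonds change.

How high does the transition state stand? The climb to it comes out as a barrier in electronic energy above the minimum at the reactant end of the path at B3LYP-D3(BJ)/def2-SVP in the gas phase that comes to 8.5 kcal/mol. Beside it stands a barrier in electronic energy above the minimum at the reactant end of the path at ωB97M-V/def2-TZVP//B3LYP-D3(BJ)/def2-SVP in the gas phase that comes to 16.1 kcal/mol.

What share of the change in bond order has been made at the transition state? The two forming and breaking bonds have made 39% of their change in bond order at the transition state, on average: by that measure (under 40% early, over 60% late) it is early; where it lies on the way, in per cent of the stretch, is another measure. Along the path the bonds change in one stage.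

Turn back to C7-O5 and C4-Se3: at 100% of the stretch of the path in which the bonds change the electronic energy at B3LYP-D3(BJ)/def2-SVP in the gas phase is 9.6 kcal/mol below the minimum at the reactant end of the path, with C7-O5 at 1.45 Å (bond order 0.92), C4-Se3 at 2.97 Å (0.05).

The point at 100% of that stretch is not the path's end: its energy stands 9.7 kcal/mol above the minimum at the product end of the path. The step has a reaction energy of -19.3 kcal/mol in electronic energy between the minima at the two ends of the path at B3LYP-D3(BJ)/def2-SVP in the gas phase.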